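Let us put the step on the board and read it slowly: `C1(CCN(C(=O)[C@H](C)NC(c2c([nH]nc2)C)=O)CC1)CCc1c(n[c:3](nc1C)[Cl:2])N.C[NH:5]C>>c1(N)c(c(C)n[c:3](n1)[NH+:5](C)C)CCC1CCN(C([C@H](C)NC(=O)c2cn[nH]c2C)=O)CC1.[Cl-:2]`

Looking at these structures, the forecaster thought of charge before anything else. The forecaster reasoned that with no base the product would keep its proton on N5 and would end as an ion pair with chloride. In the gas phase that separation of charge should be costly, the forecaster argued.

What happens here is an attack of a neutral amine on a chlorine-bearing heteroaryl carbon. We read the rest off the drawing: C3 sits between the two ring nitrogens, C3-N5 forms and C3-Cl2 breaks.

Back to the forecaster's thinking. It expected the two flanking ring nitrogens to help C3 by taking up negative charge. The forecaster reasoned that the amino group would donate strongly into the ring. It expected the methyl group and the alkyl chain to add further electron density and to raise the barrier somewhat. It expected a further cost from disturbing the ring's conjugation. It thought the only relief would come from a weak contact between the hydrogen on N5 and the departing chloride. The forecaster concluded that this contact would only partly offset these costs.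

For the saddle point, the forecaster expected a fairly advanced structure. It argued that N5 would have to come close enough to push charge into the ring. It expected the carbon-chlorine bond to be substantially stretched, with the chloride partly held by the hydrogen on N5.

We leave that reasoning on the left of the board and turn to the calculation.

The neural network potential OrbMol v2 yielded both energies and geometries. Counting starts at the complex of the two partners, in gas-phase electronic energy.

We take the new bond first, and for reference the calculation yields C3-N5 of length 1.47 Å in the path's last minimum. The saddle point itself has C3-N5 measuring 1.79 Å in the transition structure, and the guess of 1.70 Å for C3-N5 came out 0.09 Å too short.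

Now we look at the bond to chlorine, where we write down C3-Cl2 at 1.74 Å at the reactant end of the path. Beside it on the board goes C3-Cl2 at 1.85 Å in the transition state, and the forecast of 2.20 Å for C3-Cl2 proved 0.35 Å too long.

We can also ask how far each bond has changed. Charges and Wiberg bond orders are from GFN2-xTB. The same structure carries a C3-N5 bond order of 0.51 at the transition state and a C3-Cl2 bond order of 0.82. We can ask the same of the two molecules: the substrate has taken up electron density at the saddle point, and the dimethylamine has given up electron density at the saddle point.

That leaves the energies. Across the whole step we note a -0.6 kcal/mol reaction energy from start to end of the path, the products staying together as an ion pair. The final entry on our board is a barrier that comes to 17.9 kcal/mol, and the blind forecast of 32.0 kcal/mol for the barrier ended up 14.1 kcal/mol too high. Just one starting arrangement and conformer of the partners was followed. The potential aims to copy ωB97M-V with def2-TZVPD. To match DFT on like steps, the energy of the saddle point was lowered by three tenths of a kcal/mol. The drawing leaves out a hydrogen bond from a hydrogen on nitrogen of the dimethylamine to a carbonyl oxygen of the substrate, present at the saddle point and at the end.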